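Start with the two molecules as drawn. In the diazoalkane `C[C:8](C)=[N+:9]=[N-:1]`, C8 carries two methyl groups and is joined to N9, and N1 is the terminal nitrogen, bearing no other group. In the enol ether `CO[C:6](C)=[CH2:2]`, the double bond joins C2, a bare methylene, to C6, which carries a methyl group and a methoxy group.

Which ends can meet? Two pairings exist. On the substituted carbon at nitrogen path, C8-C2 and N1-C6 form, giving `CO[C@@:6]1(C)[CH2:2][C:8](C)(C)[N:9]=[N:1]1`. On the substituted carbon at carbon path, C8-C6 and N1-C2 form, giving `CO[C@@:6]1(C)[CH2:2][N:1]=[N:9][C:8]1(C)C`. Each product as drawn holds a ring of five atoms. On both paths C2-C6 drops to a single bond, and so does C8-N9. The ring of `CO[C@@:6]1(C)[CH2:2][N:1]=[N:9][C:8]1(C)C` holds C8 and C6 side by side, each carrying two groups besides its ring bonds, while the ring of `CO[C@@:6]1(C)[CH2:2][C:8](C)(C)[N:9]=[N:1]1` holds C2 between them.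

What would one expect from these structures alone? The forecaster reasoned that the alkene would donate into the diazoalkane. The forecaster expected that the methylene carbon C2 would bond to the accepting nitrogen N1 and that C8 would then close onto C6. A cation developing at C6 should find help from the lone pair of the methoxy group. The other pairing was thought to work against this polarity. Its one advantage should be that C8 meets the bare methylene. The forecaster judged that the electronic match would outweigh the cost of a bond between two fully substituted carbons. The forecaster expected that the substituted carbon at carbon path would have the lower barrier, and it guessed a definite size for the gap.

What follows is electronic energy at ωB97M-V/def2-TZVP on geometries from B3LYP-D3(BJ)/def2-SVP in the gas phase wherever nothing else is named, with each barrier counted from the separated molecules. The blind forecast that the substituted carbon at carbon path would have the lower barrier does not hold: the barrier in electronic energy above the separated molecules at ωB97M-V/def2-TZVP//B3LYP-D3(BJ)/def2-SVP in the gas phase on the substituted carbon at carbon path, 20.5 kcal/mol, is higher than that on the substituted carbon at nitrogen path, 18.5 kcal/mol.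

Next, the size of the gap. The blind forecast of 3.0 kcal/mol for the gap by which the substituted carbon at carbon path would lie below the other, both barriers taken in electronic energy above the separated molecules at ωB97M-V/def2-TZVP//B3LYP-D3(BJ)/def2-SVP in the gas phase, came out 5.0 kcal/mol too large.

How do the two forming bonds stand at each saddle point? Where the ring of `CO[C@@:6]1(C)[CH2:2][C:8](C)(C)[N:9]=[N:1]1` is in the making, the calculation finds lengths of 2.23 Å for C8-C2 and 2.38 Å for N1-C6 at the transition state of the substituted carbon at nitrogen path. The rival saddle point has lengths of 2.28 Å for C8-C6 and 2.18 Å for N1-C2 at the transition state of the substituted carbon at carbon path.

With both saddle points and both barriers on the table, the two paths can be set against each other. The substituted carbon at nitrogen path is favoured over the substituted carbon at carbon path, of the paths computed. In numbers, the barrier in electronic energy above the separated molecules at ωB97M-V/def2-TZVP//B3LYP-D3(BJ)/def2-SVP in the gas phase of the substituted carbon at carbon path lies 2.0 kcal/mol above that of the substituted carbon at nitrogen path.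

What sets the two saddle points apart? Bond orders can speak to that. The bond orders are of Wiberg's kind, in the IAO basis, at B3LYP-D3(BJ)/def2-SVP. Counted that way, the mean share of their change in bond order that the two forming bonds have made at the transition state of the substituted carbon at nitrogen path, 30%, is smaller than that at the transition state of the substituted carbon at carbon path, 37%.

The balance between the two forming bonds is the next question. The synchronicity at the transition state of the substituted carbon at carbon path, 1.00, is larger than that at the transition state of the substituted carbon at nitrogen path, 0.87, and C8-C6 and N1-C2 are about equally far along at the transition state of the substituted carbon at carbon path.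

Where do the saddle points sit along their paths? The transition state is early in both paths.

The two rings at the end of the paths remain to be compared. The reaction energy in electronic energy between the separate, relaxed molecules of the two sides at ωB97M-V/def2-TZVP//B3LYP-D3(BJ)/def2-SVP in the gas phase on the substituted carbon at nitrogen path, -40.0 kcal/mol, is lower than that on the substituted carbon at carbon path, -34.1 kcal/mol.

The last comparison takes up the two barriers once again. The barrier in electronic energy above the separated molecules at B3LYP-D3(BJ)/def2-SVP in the gas phase on the substituted carbon at nitrogen path, 14.8 kcal/mol, is lower than that on the substituted carbon at carbon path, 16.7 kcal/mol.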